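`C=CC[N+:9](=[CH2:4])[O-:3].N#CC[CH:8]=[CH2:2]>>C=CC[N:9]1[CH2:4][CH2:2][C@H:8](CC#N)[O:3]1`

`CC[N+:9](=[CH2:4])[O-:3].N#CC[CH:8]=[CH2:2]>>CC[N:9]1[CH2:4][CH2:2][C@@H:8](CC#N)[O:3]1`

One class holds both reactions shown: taken from left to right as drawn, either one is a 1,3-dipolar cycloaddition of a nitrone to an alkene.

Both the allyl member and the ethyl member use the same alkene, with C2 at its open end and C8 carrying a cyanomethyl group, and both pair it with a nitrone built on the same core: a methylene carbon C4 double-bonded to N9, with O3 on N9. On the left of each arrow stand these two separate molecules, N9 drawn with a positive charge and O3 with a negative one. On the right of each arrow stands one neutral molecule with a five-membered ring, running N9, C4, C2, C8, O3 and back to N9. The right-hand side has two bonds that the left-hand side lacks: C4-C2 forms, joining the methylene end of the nitrone to the open end of the alkene, and O3-C8 forms, joining the oxygen to the substituted alkene carbon. C4-N9 drops to a single bond, C2-C8 drops to a single bond, and the two formal charges are gone. The one group that differs is the group on N9: an allyl group in the allyl member, an ethyl group in the ethyl member. On both sides of each arrow it sits directly on N9, one of the atoms whose bonds change.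

Lower means further towards the negative; at 1.0 kcal/mol or less apart, two reaction energies are too close to call; for both members the reaction energy is taken between the separate, relaxed molecules of the two sides, right-hand side less left-hand side; the reaction energies compared are electronic ones, from the single level B3LYP-D3(BJ)/def2-SVP; structures are not part of the comparison: reactants and products are the gas-phase ones in both media.

In the gas phase, -35.7 kcal/mol is computed as the reaction energy of the allyl member, -33.5 kcal/mol as that of the ethyl member; the difference comes to 2.2 kcal/mol, and the lower value belongs to the allyl member.

In a conductor-like polarizable continuum model of acetonitrile the allyl member shows a reaction energy of -30.7 kcal/mol, the ethyl member one of -30.3 kcal/mol, 0.4 kcal/mol from each other: no lower member is named.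

Run the ethyl member's reaction forwards and the allyl member's backwards, on paper: the energy of that exchange is the ethyl member's reaction energy less the allyl member's.

From the gas phase to the conductor-like model of acetonitrile, +5.0 kcal/mol is the shift of the allyl member's reaction energy and +3.2 kcal/mol that of the ethyl member's; with its sign, the difference is +2.2 kcal/mol before and +0.4 kcal/mol after the change, 1.8 kcal/mol apart.

In this class, where 542 pairs of 654 reactions are counted, signs aside, the median is 4.0 kcal/mol for a reaction energy's shift and 0.7 kcal/mol for a difference's change, and 1.4 kcal/mol bounds the change in eight pairs out of ten; a lower member can be named in the gas phase in 389 pairs: in the conductor-like model of acetonitrile the same member is lower in 333, the other in none, and the call is too close in 56; this pair was itself counted for the class.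

On a further pair from this class, take the difference as it stands in the gas phase and use that value in the conductor-like model of acetonitrile: eight pairs out of ten stay within 1.4 kcal/mol; the ranking is kept in 333 of 389 ranked pairs; single reaction energies are shifted at least twice as much, 4.0 kcal/mol against 0.7 kcal/mol in the median; what is measured is the change of medium, not the error of the continuum model.

Carried over unchanged, this pair's difference would be off by 1.8 kcal/mol, outside the 1.4 kcal/mol allowed; the allyl member lies lower in the gas phase, while in the conductor-like model of acetonitrile no lower member can be named.

How often such an estimate holds was counted on some computed cases of the class; for further cases it may hold less often.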